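`[CH2:8]=[CH:6][CH2:7][O:2][CH:9]=[CH2:4]>>[CH2:8]([CH:6]=[CH2:7])[CH2:4][CH:9]=[O:2]`

`c1ccc([C:9]([O:2][CH2:7][CH:6]=[CH2:8])=[CH2:4])cc1>>c1ccc([C:9](=[O:2])[CH2:4][CH2:8][CH:6]=[CH2:7])cc1`

Read from left to right, both reactions drawn here are of one class: each is a Claisen-type [3,3]-sigmatropic rearrangement of an allyl vinyl or allyl aryl ether, sulfide or amine.

Both reactions share one chain of six atoms, running C8, C6, C7, O2, C9, C4. In each reactant, a double bond joins the methylene end C8 to C6, and C6 is bound to the methylene carbon C7, which forms the allyl group. C7 is attached to the ether oxygen O2, and O2 is also bound to C9, which carries a double bond to the methylene end C4. The bond C4-C8 forms and the bond O2-C7 breaks. C9-O2 rises to a double bond, and so does C7-C6; C4-C9 drops to a single bond, and so does C6-C8.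

The one group that is changed sits on C9: a hydrogen atom in the hydrogen member, a phenyl ring in the phenyl member. C9 is an end of neither bond that forms or breaks; it stands next to C4 and next to O2, each an end of one of those bonds. The hydrogen member, allyl vinyl ether, gives an aldehyde, and the phenyl member gives a phenyl ketone. In each product, C9 is the carbonyl carbon, and the methylene groups C4 and C8 link it to a terminal vinyl unit made of C6 and C7.

The numbers compared are electronic energies in the gas phase; both levels use one set of geometries, optimised at B3LYP-D3(BJ)/def2-SVP; two barriers that lie 1.0 kcal/mol or less apart count as too close to call; a barrier means, for both members, the height above the reactant at its lowest located minimum. For the hydrogen member the barrier at B3LYP-D3(BJ)/def2-SVP is 28.8 kcal/mol, for the phenyl member it is 24.8 kcal/mol, a gap of 4.0 kcal/mol with the phenyl member as the lower. At ωB97M-V/def2-TZVP one finds a barrier of 33.4 kcal/mol for the hydrogen member and of 29.6 kcal/mol for the phenyl member; between the two lies a gap of 3.8 kcal/mol, the phenyl member being the lower. The hydrogen member's barrier moves by +4.6 kcal/mol from B3LYP-D3(BJ)/def2-SVP to ωB97M-V/def2-TZVP, the phenyl member's by +4.8 kcal/mol; with its sign, as the phenyl member's barrier less the hydrogen member's, the gap reads -4.0 kcal/mol and then -3.8 kcal/mol: a move of 0.2 kcal/mol. With 1,459 pairs of 1,490 reactions of this class counted, the sizes of the moves have these medians: 6.2 kcal/mol for a barrier, 0.5 kcal/mol for a gap; for eight of ten gaps the move is 1.1 kcal/mol or less; the order that is called at B3LYP-D3(BJ)/def2-SVP, in 841 pairs, stands at ωB97M-V/def2-TZVP in 701, is turned round in 2 and is too close to call in 138; this pair is one of those counted. Where a further pair of the class comes in, the estimate of the gap at ωB97M-V/def2-TZVP is the gap at B3LYP-D3(BJ)/def2-SVP, to within 1.1 kcal/mol in eight cases of ten; against a gap's 0.5 kcal/mol, a barrier's own median move is 6.2 kcal/mol: twice as much or more; the 1.1 kcal/mol comes from the spread of the gaps' moves and says nothing of the error of either level. Worked on this pair: a move of 0.2 kcal/mol, within the allowance of 1.1 kcal/mol; the order of the two holds, with the phenyl member the lower at B3LYP-D3(BJ)/def2-SVP as at ωB97M-V/def2-TZVP.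

How often such an estimate holds was counted on some computed cases of the class; for further cases it may hold less often.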